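Which bonds change in the step below, and what barrier does it have? In `FC(F)(F)c1cs[c:6]([N:7]=[N+:8]=[N-:3])[n:4]1>>FC(F)(F)c1cs[c:6]2[n:7][n:8][n:3][n:4]12`, the azide group sits on C6 of the thiazole ring through N7, and C6 also carries the ring sulfur and the ring nitrogen N4. As drawn, from left to right, this step is an azide-tetrazole ring closure. N4 stands next to the ring carbon that bears the trifluoromethyl group. Along the azide chain, N7 is joined to C6 and to the central nitrogen N8, which carries a formal positive charge, and the end atom N3 carries a formal negative charge. One bond forms: N4-N3 closes between the ring nitrogen and the end of the azide chain. This gives a new five-membered ring of C6, N7, N8, N3 and N4, a tetrazole ring, which shares C6-N4 with the thiazole ring. N4 is then bonded to three ring atoms: C6, N3 and the carbon bearing the trifluoromethyl group. In the drawn product, C6-N7 rises to a double bond, and C6-N4 and N7-N8 each drop to a single bond. The product carries no formal charges. A barrier is counted from the reactant at its lowest located minimum; every structure stays as optimised in the gas phase; a solvent model changes the energy alone; every barrier here is an electronic energy at B3LYP-D3(BJ)/def2-SVP. This step's barrier is 26.4 kcal/mol in the gas phase and 26.0 kcal/mol in a conductor-like polarizable continuum model of toluene: a change of -0.4 kcal/mol. With 414 steps of this class counted, eight of ten shifts lie from -0.9 kcal/mol to -0.2 kcal/mol, around a median of -0.6 kcal/mol; this step is one of the counted; it lies within that span. As for a further step of this class, the barrier in the gas phase less 0.6 kcal/mol serves as the estimate of the one in the conductor-like model of toluene, the margin being 0.4 kcal/mol, the farthest that the span runs from its median; the margin is as wide as the shift scatters in the class and says nothing of a model's accuracy; at 0.4 kcal/mol the margin is over half of the median's 0.6 kcal/mol: the rule says which way the barrier shifts rather than how far. Worked through for this step, 26.4 kcal/mol less 0.6 kcal/mol equals 25.8 kcal/mol; in the conductor-like model of toluene the calculation finds 26.0 kcal/mol; the two lie 0.2 kcal/mol apart, inside the margin; the barrier in the gas phase, left as it is, lies 0.4 kcal/mol from the value computed in the conductor-like model of toluene.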